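A: The drawn structures come first: `c1(-c2c(cccc2)OC)cc(c(N2CCN(C)CC2)cc1)/[CH:4]=[CH:2]/C(c1c(cc(cc1)OC)F)=O.[cH:7]1[cH:6][cH:3]o[cH:5]1>>c1(c(F)cc(OC)cc1)C(=O)[C@H:2]1[C@H:4](c2c(N3CCN(C)CC3)ccc(-c3c(cccc3)OC)c2)[C@H:3]2O[C@@H:5]1[CH:7]=[CH:6]2`.

B: What kind of step is that?

A: The drawing shows a Diels-Alder reaction.

B: Which atoms should I watch?

A: C2 and C4 are the two alkene carbons of the substrate. C2 bears the ketone, and C4 bears the aryl ring that carries the methylpiperazine ring and the methoxyphenyl ring. In the furan, C3 and C5 are the carbons bonded to the ring oxygen, and C6 and C7 sit between them. In the product, C4-C3 and C2-C5 are new bonds and the oxygen bridges C3 and C5. C2-C4, C3-C6 and C7-C5 drop to a single bond, and C6-C7 turns into a double bond.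

B: What would somebody expect who has only those drawings?

A: The forecaster was given the structures, the bonds that change, the method and what was asked, and no number. It reasoned that the furan would pay a real price by losing its aromatic stabilisation at the transition state. It judged the alkene to be only moderately activated, with one ketone on one carbon and an aryl group on the other. The forecaster thought that the amine on that aryl ring would push electron density into the enone and reduce its electrophilicity. It expected the fluorine on the aroyl ring to make the ketone only slightly more accepting. The forecaster guessed a figure for the barrier from these costs.

B: And the two new bonds?

A: The forecaster reasoned that C4 would be the electrophilic end of the enone. It expected C4 to bond first to C3, with positive charge developing in the furan and negative charge spreading into the ketone. It thought that the donation from the aryl group would reduce that unevenness somewhat, but it expected polarisation by the ketone to count for more. The forecaster concluded that C4-C3 would be clearly the shorter of the two at the saddle point and C2-C5 the longer.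

B: Now the calculation. How large is the barrier?

A: The origin of both energies and geometries is OrbMol v2 (a neural network potential). The potential was trained to match ωB97M-V with def2-TZVPD. A small network trained on like steps at the potential's target DFT level corrected geometries and energies alike. Counting starts at the two partners' complex, with gas-phase electronic energy. The step comes out with a 26.0 kcal/mol barrier. The blind guess of 27.0 kcal/mol for the barrier lay 1.0 kcal/mol too high. The start is one located arrangement of the partners, in one conformer, which need not be the lowest.

B: And the reaction energy?

A: Next comes a reaction energy of -3.0 kcal/mol from the first minimum to the last.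

B: What do the bonds of the two rings look like at the transition state?

A: GFN2-xTB supplied charges and Wiberg bond orders. The alkene of the substrate shows a C2-C4 bond order of 1.35 in the transition structure. The furan ring shows a C3-C6 bond order of 1.26, a C6-C7 bond order of 1.56 and a C7-C5 bond order of 1.32.

B: What are the new bonds like in the product?

A: The optimised structure there has C4-C3 measuring 1.56 Å at the product end and C2-C5 at 1.57 Å at the end of the path.

B: And C4-C3 at the transition state?

A: The calculation gives a C4-C3 bond order of 0.45 in the transition state and C4-C3 at 1.96 Å at the saddle point. The forecast of 2.03 Å for C4-C3 lay 0.07 Å too long.

B: Then C2-C5.

A: Here the structure shows a C2-C5 bond order of 0.28 and C2-C5 at 2.25 Å in the transition state. The guess of 2.42 Å for C2-C5 turned out 0.17 Å too long. The carbonyl group on the alkene lies away from the diene (exo), and the other approach is not told here.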